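One bond has to be made and two have to be broken in `C[N+:1](C)([CH2:5][CH3:7])[O-:9]>>[CH2:7]=[CH2:5].C[N:1](C)[OH:9]`. H7-O9 forms. H7-C7 breaks. C5-N1 breaks. As drawn, from left to right, this step is a Cope elimination. The left side is one molecule, the amine oxide `[CH3:7][CH2:5][N+:1](C)(C)[O-:9]`, in which N1 carries a formal positive charge and O9, bound to N1 alone, a formal negative charge. Besides O9, N1 bears two methyl groups and an ethyl group, attached through C5. C5 is a methylene carbon; C7, the methyl end of that ethyl group, holds three hydrogens, of which H7 is one. The chain O9, N1, C5, C7 links the oxygen that takes H7 to the carbon that holds it. The right side is two neutral molecules. One is ethene, `[CH2:7]=[CH2:5]`, made of C5 and C7. C7-C5 rises to a double bond. The other is the hydroxylamine `C[N:1](C)[OH:9]`, in which O9 carries the former H7 and N1 is a neutral nitrogen with three neighbours. By reaction energy is meant the difference between the separate, relaxed molecules of the two sides; electronic energies in the gas phase are used throughout; one set of geometries, optimised at B3LYP-D3(BJ)/def2-SVP, serves both levels. For this step the calculation gives a reaction energy of 9.3 kcal/mol at B3LYP-D3(BJ)/def2-SVP and of 7.8 kcal/mol at B3LYP-D3(BJ)/def2-TZVP: a shift of -1.5 kcal/mol. In this class, with 61 steps counted, the median shift is -3.0 kcal/mol and eight of ten fall between -4.3 kcal/mol and -2.0 kcal/mol; this step, not one of those counted, lies over that span. For a further step of this class, take 3.0 kcal/mol off the value at B3LYP-D3(BJ)/def2-SVP, and the result estimates its reaction energy at B3LYP-D3(BJ)/def2-TZVP, usually to within 1.3 kcal/mol, as far as that span reaches from the median; that margin is on the change of level alone. This step by the rule: 9.3 kcal/mol less 3.0 kcal/mol comes to 6.3 kcal/mol, against 7.8 kcal/mol at B3LYP-D3(BJ)/def2-TZVP; the difference, 1.5 kcal/mol, is outside the margin.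

How often such an estimate holds was counted on some computed cases of the class; for further cases it may hold less often.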